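I start with the drawing: `C[N:3](N)[CH2:2][CH2:9][C:6](=O)O>>[CH2:9]=[CH2:2].C[N:3](N)[C:6](=O)O`. N3 carries three groups: a methyl group, an amino group and the chain that begins at C2. C2 is a methylene carbon. C9 is the next methylene carbon along that chain. C9 is bonded to C6. C6 is the carbon of a carboxylic acid group, with a carbonyl oxygen and a hydroxyl group on it. So the chain runs N3, C2, C9, C6. N3 and C6 stand at its two ends. The right side of the drawing has two species. One is `[CH2:9]=[CH2:2]`, built from C2 and C9 alone. The other is `C[N:3](N)[C:6](=O)O`, where N3 and C6 are joined directly. The methyl and amino groups stay on N3, and both oxygens stay on C6.

Now the bookkeeping. N3-C6 forms. C9-C6 breaks. C2-N3 breaks. C2-C9 rises to a double bond. So one bond forms and two bonds break. The reacting atoms N3, C2, C9 and C6 make a ring of four atoms at the transition state. That is all I can read off the drawing.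

What would a forecast make of this? The forecaster reasoned that a four-atom array would be poorly set up for orbital overlap. It argued that two strong single bonds would have to go while only one new bond and one pi bond would come in. The forecaster concluded that these costs would set the height of the barrier.

The sequence needed its own argument. The forecaster thought that N3 would be a reasonable nucleophile with its methyl and amino groups. It expected attack on C6 to come first. C6 would then be tetrahedral and N3 would carry ammonium character. The forecaster reasoned that C6 would want to re-form its carbonyl by expelling C9. It argued that the positive nitrogen would also be a good leaving group from C2. Loss of C2 alone should leave a bare primary cation. The forecaster inferred that C9-C6 would lengthen ahead of C2-N3. The forecaster expected that the path would run in two stages. The first would be nitrogen attack and the second would be cleavage of both bonds. With the heavy reorganisation near the product side, the single transition state should sit late.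

Now I turn to the calculation. I need two conventions. Unless something else is named, an energy here is an electronic energy at B3LYP-D3(BJ)/def2-SVP in the gas phase, and a barrier is counted from the minimum at the reactant end of the path. For the bonds, by bond order is meant the Wiberg bond order in the IAO basis, by charge the IAO charge.

I walk the path from the reactant end. Three distances matter to me: N3-C6, C9-C6 and C2-N3. I take a point on the climb. 24% into the stretch of the path in which the bonds change, the electronic energy at B3LYP-D3(BJ)/def2-SVP in the gas phase stands at 21.1 kcal/mol above the minimum at the reactant end of the path; N3-C6 is 1.92 Å long (bond order 0.34), C9-C6 is 1.55 Å long (0.92), C2-N3 is 1.48 Å long (0.96).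

Now I want the top of the path. Where is it? The transition state lies at 71% of the stretch of the path in which the bonds change. How high is it? In the calculation this step has a barrier of 64.8 kcal/mol in electronic energy above the minimum at the reactant end of the path at B3LYP-D3(BJ)/def2-SVP in the gas phase. Beside it stands a barrier of 68.3 kcal/mol in electronic energy above the minimum at the reactant end of the path at ωB97M-V/def2-TZVP//B3LYP-D3(BJ)/def2-SVP in the gas phase. As for the height, the blind forecast of 55.0 kcal/mol for the barrier in electronic energy above the minimum at the reactant end of the path at B3LYP-D3(BJ)/def2-SVP in the gas phase lies 9.8 kcal/mol under the calculated value. The blind forecast that the transition state would be late holds: judged by how far the bond changes have come, the transition state is late.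

Next I look at the two bonds that must break. I take them one at a time. C9-C6 reaches half of its change at 66% of the stretch of the path in which the bonds change. C2-N3 reaches half of its change at 69% of that stretch. On the sequence, the blind forecast that C9-C6 would change before C2-N3 along the path does not hold: along the path C9-C6 and C2-N3 change together. The forecast that the path would run in two stages does not hold: along the path the bonds change in one stage.

I go past the top and read the same three bonds once more. 99% into the stretch of the path in which the bonds change, the electronic energy at B3LYP-D3(BJ)/def2-SVP in the gas phase stands at 34.7 kcal/mol above the minimum at the reactant end of the path; N3-C6 is 1.40 Å long (bond order 1.06), C9-C6 is 2.53 Å long (0.01), C2-N3 is 2.30 Å long (0.05). The point at 99% of that stretch is not the path's end: its energy stands 26.4 kcal/mol above the minimum at the product end of the path. The calculation gives a reaction energy in electronic energy between the minima at the two ends of the path at B3LYP-D3(BJ)/def2-SVP in the gas phase that comes to 8.3 kcal/mol.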